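`CC(C)(C)[C@@:1]1(C(F)(F)F)[CH2:6][C:5](=O)[O:2]1`

Look at the drawing as a synthetic chemist does and the groups on C1 catch the eye: a tert-butyl group and a trifluoromethyl group share one carbon, and that carbon also carries O2 and C6. The reaction as drawn is `CC(C)(C)[C@@:1]1(C(F)(F)F)[CH2:6][C:5](=O)[O:2]1>>CC(C)(C)[C:1](C(F)(F)F)=[O:2].O=[C:5]=[CH2:6]`. The step drawn here, read from left to right, is a [2+2] cycloreversion of a beta-lactone to a ketene and a carbonyl compound.

The starting material, `CC(C)(C)[C@@:1]1(C(F)(F)F)[CH2:6][C:5](=O)[O:2]1`, is a lactone with a four-membered ring. Walk round that ring from C1 and you meet C6, a methylene carbon with two hydrogens on it. Then comes C5, the carbonyl carbon of the lactone, and then O2, the ring oxygen, which is bonded to C1 again. C1 has no hydrogen. Its four different neighbours make it a stereocentre, and the drawing gives it one definite configuration. All the substitution of the molecule is on this carbon: neither C6 nor C5 bears a carbon group of its own, and O2 bears nothing beyond its two ring bonds. The tert-butyl group is attached through its central carbon, which holds three methyl groups, and the trifluoromethyl carbon holds three fluorines. Both groups therefore stand directly on a reacting carbon and one bond away from C6 and O2. C5 keeps its carbonyl oxygen, an atom with no label here, from one end of the step to the other.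

Now the bookkeeping. Two bonds of the ring break, C6-C1 and O2-C5, and no new bond forms between atoms that were apart. The two bonds that remain between the reacting atoms change instead: C1-O2 rises to a double bond, and C6-C5 rises to a double bond. One molecule thus splits into two. C1 and O2 leave as the carbonyl group of the ketone `CC(C)(C)[C:1](=[O:2])C(F)(F)F`, where C1 still holds the tert-butyl and trifluoromethyl groups and is no longer a stereocentre. C6 and C5 leave as ketene, `[CH2:6]=[C:5]=O`, with the two hydrogens on C6 and the carbonyl oxygen on C5.

How far a bond has come means the share that it has made of its change in Wiberg bond order between the path's two ends; energies are electronic, at B3LYP-D3(BJ)/def2-SVP, in the gas phase, counted from the minimum at the reactant end of the path. 54.6 kcal/mol up to the saddle point, +27.0 kcal/mol from end to end of the path. The saddle point in numbers: C6-C1 2.14 Å (bond order 0.39) and O2-C5 1.95 Å (bond order 0.32). There the two breaking bonds have come 65% of their way on the mean; in its class, 143 steps computed alike, the median is 62% and eight of ten lie between 55% and 68%: this step lies inside that span. Of these steps the half with a reaction energy of +25.4 kcal/mol or under has its saddle points at a median of 57%, the other half at 65%: in this class the bonds have come less far at the saddle points of the less uphill steps; this step is of the more uphill half. Three classes, computed alike and ordered by their median reaction energies, each with that median and, behind it, the median of how far the bonds have come at its saddle points: 45 steps of the kind an addition of a singlet carbene to an alkyne (a cyclopropene forms): -66.8 kcal/mol, 26%; 36 steps of the kind a transfer of two hydrogens from an amine borane to an imine: -19.1 kcal/mol, 38%; this step's own class, 143 steps: +25.4 kcal/mol, 62%. Within 7 points of the median of this step's class: there lie eight of ten or more of its steps, and so much a next step of the class has to allow for; less far the less uphill that next step is.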